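The diene `[CH2:7]=[CH:6][C:4](=[CH2:8])F` bears a fluorine on C4, an inner carbon, and has two methylene ends, C7 and C8. The partner `C/[CH:1]=[CH:5]/C#N` carries a methyl group on C1 and a cyano group on C5, on opposite sides of the double bond.

Which bonds must change? C7-C5 forms and C8-C1 forms. C7-C6, C4-C8 and C5-C1 each drop to a single bond, while C6-C4 rises to a double bond. The product `C[C@H]1CC(F)=CC[C@@H]1C#N` is a six-membered carbon ring. The reacting atoms form a ring of six atoms at the exo transition state.

How high would the climb be, judged from the structures alone? The forecaster reasoned that a single cyano group on the alkene and a simple diene make a moderately activated pair. It expected the methyl group on C1 to add slightly to the barrier. For the reaction energy, the forecaster argued that turning two pi bonds into two sigma bonds while one ring double bond remains should release a great deal of energy.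

An energy needs its convention: energies are given in electronic energy at ωB97M-V/def2-TZVP//B3LYP-D3(BJ)/def2-SVP in the gas phase, unless something else is named, and a barrier is counted from the separated molecules. For this saddle point the calculation gives a barrier in electronic energy above the separated molecules at ωB97M-V/def2-TZVP//B3LYP-D3(BJ)/def2-SVP in the gas phase that comes to 21.0 kcal/mol. On the barrier, the blind forecast of 21.0 kcal/mol for the barrier in electronic energy above the separated molecules at ωB97M-V/def2-TZVP//B3LYP-D3(BJ)/def2-SVP in the gas phase came out exactly right, which counts as a hit.

What does the whole step release? The two sides are linked by a reaction energy of -45.9 kcal/mol in electronic energy between the separate, relaxed molecules of the two sides at ωB97M-V/def2-TZVP//B3LYP-D3(BJ)/def2-SVP in the gas phase. The blind forecast of -41.0 kcal/mol for the reaction energy in electronic energy between the separate, relaxed molecules of the two sides at ωB97M-V/def2-TZVP//B3LYP-D3(BJ)/def2-SVP in the gas phase came out 4.9 kcal/mol too high.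

From where else can the climb be counted? The two partners form a complex on the way, and from that starting point the same saddle point has a barrier in electronic energy above the complex of the two partners at ωB97M-V/def2-TZVP//B3LYP-D3(BJ)/def2-SVP in the gas phase that comes to 23.5 kcal/mol. At the level of the geometry itself, counted from the complex of the two partners the barrier in electronic energy at B3LYP-D3(BJ)/def2-SVP in the gas phase is 3.5 kcal/mol higher than counted from the separated molecules. One caution: in a basis of this size each partner borrows the other's basis functions once the two are close, which lowers the complex and the transition state by a few kcal/mol against the separated molecules (basis-set superposition).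

What do other levels make of the same geometries? Computed side by side, on the geometries optimised at B3LYP-D3(BJ)/def2-SVP, the saddle point's and those of the minima on both sides, the barrier in electronic energy above the separated molecules in the gas phase comes to 14.9 kcal/mol at B3LYP-D3(BJ)/def2-SVP, 19.9 kcal/mol at M06-2X/def2-TZVP, 15.1 kcal/mol at PBE0-D3(BJ)/def2-TZVP and 21.0 kcal/mol at ωB97M-V/def2-TZVP. As for the shifts, set against B3LYP-D3(BJ)/def2-SVP, M06-2X/def2-TZVP//B3LYP-D3(BJ)/def2-SVP raises the barrier, counted from the separated molecules, by 5.1 kcal/mol, both in electronic energy in the gas phase. The remaining functional comes next: set against B3LYP-D3(BJ)/def2-SVP, PBE0-D3(BJ)/def2-TZVP//B3LYP-D3(BJ)/def2-SVP moves the barrier, counted from the separated molecules, by 0.3 kcal/mol, which counts as about the same, both in electronic energy in the gas phase.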